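Let us put the step on the board: `C/[CH:1]=[N+:7]1/CCC(=O)[N-:9]1.C1C[C:3](=[O:4])C1>>C[C@@H:1]1[N:7]2CCC(=O)[N:9]2[O:4][C:3]12CCC2`. Two bonds have to be made, C1-C3 and N9-O4, and each of them joins one molecule to the other. Nothing has to break outright. C1-N7 drops to a single bond, and C3-O4 drops to a single bond.

Now the structures. In the left-hand molecule, C1 carries a methyl group and a hydrogen and is doubly bonded to N7, which bears the positive charge. N7 is bonded to N9, which bears the negative charge. These two nitrogens belong to a five-membered ring with two methylene groups and a carbonyl group, and the carbonyl carbon is joined to N9. The partner is a four-membered ring with one carbonyl group, C3 doubly bonded to O4. Tracing the new connections, we see C1, N7, N9, O4 and C3 close a second five-membered ring, and the product as drawn carries no formal charges.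

The step drawn here, read from left to right, is a 1,3-dipolar cycloaddition of an azomethine imine to a carbonyl group. This way round is one of two ways in which these two partners could add; calculation alone does not settle which way such partners take in an experiment.

So what do we ask of the calculation? How high is the saddle point between these minima, what is the reaction energy, and how far do those numbers differ from level to level? The saddle point and the minima on both sides are optimised at B3LYP-D3(BJ)/def2-SVP, and each other level we look at is a single point on those geometries. What follows is electronic energy at B3LYP-D3(BJ)/def2-SVP in the gas phase, with each barrier counted from the separated molecules, wherever nothing else is named.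

For the level of the geometries, the calculation gives a 24.1 kcal/mol barrier at B3LYP-D3(BJ)/def2-SVP in the gas phase, in electronic energy, above the separated molecules. Beside it we write a reaction energy of 17.2 kcal/mol at B3LYP-D3(BJ)/def2-SVP in the gas phase, in electronic energy, between the separate, relaxed molecules of the two sides.

The next single point gives a 21.8 kcal/mol barrier at PBE0-D3(BJ)/def2-SVP//B3LYP-D3(BJ)/def2-SVP in the gas phase, in electronic energy, above the separated molecules. Next to that barrier goes a reaction energy of 10.1 kcal/mol at PBE0-D3(BJ)/def2-SVP//B3LYP-D3(BJ)/def2-SVP in the gas phase, in electronic energy, between the separate, relaxed molecules of the two sides. What is the shift for this level? Set against B3LYP-D3(BJ)/def2-SVP, PBE0-D3(BJ)/def2-SVP//B3LYP-D3(BJ)/def2-SVP lowers the barrier, counted from the separated molecules, by 2.3 kcal/mol; both barriers are in electronic energy in the gas phase.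

The remaining single point gives a 24.9 kcal/mol barrier at ωB97X-D/def2-SVP//B3LYP-D3(BJ)/def2-SVP in the gas phase, in electronic energy, above the separated molecules. We pair it on the board with a reaction energy of 10.3 kcal/mol at ωB97X-D/def2-SVP//B3LYP-D3(BJ)/def2-SVP in the gas phase, in electronic energy, between the separate, relaxed molecules of the two sides. And the shift here? Set against B3LYP-D3(BJ)/def2-SVP, ωB97X-D/def2-SVP//B3LYP-D3(BJ)/def2-SVP moves the barrier, counted from the separated molecules, by 0.8 kcal/mol: the two values count as about the same; both barriers are in electronic energy in the gas phase.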